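A: Here it is: `COCOC[C@@]12C=C[C@@H]([C:2](C)(C)[C:5](=[O:3])[N:6]3[CH2:1]COC[CH2:4]3)C[C@@H]1C=C(C)C[C@@H]2OC(=O)NC1CCCCC1`. Start at the far end, at the methoxy group, whose oxygen leads through a methylene to a second oxygen, then through another methylene to a quaternary ring carbon.

B: That carbon is a fusion atom in a pair of fused carbon rings, each with its own ring alkene. One ring has a methyl group on its alkene and an oxygen bearing the carbamate, whose nitrogen holds a cyclohexyl ring.

A: The other ring leads us onward. It bears C2, a quaternary carbon with twin methyl groups, and C2 is bonded to the carbonyl carbon C5.

B: C5 holds O3 and N6, and N6 sits in a morpholine ring, flanked by its methylenes C1 and C4.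

A: The motion is a turn around the bond from carbon to nitrogen in a tertiary amide.

B: What supplied the numbers?

A: The neural network potential OrbMol v2 produced both geometries and energies.

B: The drawing leaves several things open. Which methylene faces O3 at each end?

A: C1 and C4 trade places: C1 is on the side of O3 before the turn, C4 after the turn.

B: Does the axis stretch during the turn, and does N6 keep its shape?

A: C5-N6 moves from 1.37 Å through 1.44 Å in the transition structure to 1.37 Å. The sum of the three bond angles at N6 reads about 335° at the saddle, against 357° before the turn and 360° after the turn.

B: How do the ring methylenes travel around the axis?

A: The torsion angle O3-C5-N6-C4 goes from about 160° before the turn to 55° in the transition state and to about 5° after the turn. The torsion O3-C5-N6-C1 passes from about 5° through -71° at the saddle point to about 175°. At the saddle point C1 and C4 straddle the carbonyl plane and lean toward O3.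

B: Do the other bonds at C5 respond?

A: At the transition state C5-O3 comes to 1.21 Å; it is 1.22 Å before the turn and 1.22 Å after the turn. C5-C2 moves from 1.55 Å before the turn to 1.53 Å at the saddle point and to 1.55 Å after the turn.

B: How far can we lean on these values?

A: The potential imitates ωB97M-V with def2-TZVPD.

B: And how tall is the climb?

A: Energies are gas-phase electronic energy, counted from the starting minimum.

B: The turn has a barrier of 11.9 kcal/mol.

A: The path was traced from one starting conformer.

B: Do the two ends differ in energy?

A: The end lies at 0.4 kcal/mol against the start, which counts as level.

B: Did the search go any further?

A: Only one of the two ways over the top was calculated.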